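`CC(C)[C:2]([CH:1]=[CH2:3])=[O:7].C1[CH:9]=[CH:4]1`

Student: What happens to this reaction when the isopropyl group on C2 is replaced by a vinyl group?

Tutor: Start with the one thing that differs. `[CH2:3]=[CH:1][C:2](=[O:7])C(C)C` carries an isopropyl group on C2, and `C=C[C:2](=[O:7])[CH:1]=[CH2:3]` carries a vinyl group on C2. Both meet cyclopropene, `[CH:4]1=[CH:9]C1`.

Now place that group relative to the reacting atoms. Two bonds form, C3-C9 and O7-C4, and they close a new ring of six atoms through C3, C1, C2, O7, C4 and C9. C2 itself gets no new bond, yet it is a reacting atom: C1-C2 rises to a double bond and C2-O7 drops to a single bond. C3-C1 and C9-C4 each drop to a single bond as well. The changed group therefore sits directly on the reacting ring.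

That leaves three things open. How high is the barrier with each group? What do the two new bonds look like at each transition state? Where does each reaction end?

Take the barrier. The level is ωB97M-V/def2-TZVP//B3LYP-D3(BJ)/def2-SVP in the gas phase and the energies are given in electronic energy, unless something else is named; a barrier is counted from the separated molecules. The isopropyl member has a barrier of 11.4 kcal/mol in electronic energy above the separated molecules at ωB97M-V/def2-TZVP//B3LYP-D3(BJ)/def2-SVP in the gas phase for the isopropyl member. The vinyl member has a barrier of 10.4 kcal/mol in electronic energy above the separated molecules at ωB97M-V/def2-TZVP//B3LYP-D3(BJ)/def2-SVP in the gas phase for the vinyl member. Side by side, the barrier in electronic energy above the separated molecules at ωB97M-V/def2-TZVP//B3LYP-D3(BJ)/def2-SVP in the gas phase of the vinyl member lies 1.1 kcal/mol below that of the isopropyl member.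

Now the transition states. Each is endo, with the reacting atoms in a ring of six atoms. O7 is bonded directly to C2. The bond to ask about is O7-C4, and then C3-C9. How long is each one? The isopropyl member shows lengths of 2.14 Å for C3-C9 and 2.27 Å for O7-C4 at the transition state of the isopropyl member. The vinyl member shows lengths of 2.17 Å for C3-C9 and 2.26 Å for O7-C4 at the transition state of the vinyl member.

How far has each bond come? By bond order is meant the Wiberg bond order in the IAO basis, at B3LYP-D3(BJ)/def2-SVP. Comparing the two, the two members are about the same in the O7-C4 distance, the share of its change in bond order that C3-C9 has made and the share of its change in bond order that O7-C4 has made, all at the transition state. Setting the two new bonds against each other, C3-C9 is further along than O7-C4 at the transition state of the isopropyl member. And where on the path does the saddle point stand? The transition state is early in both members.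

Where does each reaction end? Each product keeps its group on C2, now a ring atom with a double bond to C1, and the three-carbon ring stays fused to the new ring. The reaction energy in electronic energy between the separate, relaxed molecules of the two sides at ωB97M-V/def2-TZVP//B3LYP-D3(BJ)/def2-SVP in the gas phase for the vinyl member, -56.7 kcal/mol, is lower than that for the isopropyl member, -54.8 kcal/mol.

One more view of the barriers comes from the method behind the geometries. There the isopropyl member has a barrier of 5.3 kcal/mol in electronic energy above the separated molecules at B3LYP-D3(BJ)/def2-SVP in the gas phase for the isopropyl member. The vinyl member has a barrier of 4.3 kcal/mol in electronic energy above the separated molecules at B3LYP-D3(BJ)/def2-SVP in the gas phase for the vinyl member.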